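In `O=[C:8]1[CH2:4][C@@:7](c2ccncc2)(C(F)(F)F)[O:9]1>>O=[C:8]=[O:9].FC(F)(F)[C:7](c1ccncc1)=[CH2:4]` the bonds that must break are C4-C8 and C7-O9; C4-C7 rises to a double bond, and O9-C8 rises to a double bond. The step drawn here, read from left to right, is a loss of carbon dioxide from a beta-lactone ([2+2] cycloreversion to an alkene).

The reactant `O=C1C[C@@](c2ccncc2)(C(F)(F)F)O1` holds a four-membered ring of three carbons and one oxygen, and each bond of that ring is touched by the step. Its labelled form, `O=[C:8]1[CH2:4][C@@:7](c2ccncc2)(C(F)(F)F)[O:9]1`, gives the connections in order: C8 is joined to C4, C4 to C7, C7 to O9, and O9 to C8. C8 is the carbonyl carbon of the lactone and bears no hydrogen. The carbonyl oxygen on C8 carries no label: its double bond to C8 stands on both sides of the arrow. C4 is a methylene carbon, with two hydrogens and no other substituent. C7 bears no hydrogen either: its four bonds go to C4, to O9, to a trifluoromethyl group and to a pyridyl group. That pyridine ring is attached through the carbon opposite its nitrogen, and none of its bonds changes in the step. C7 is drawn as a stereocentre of defined configuration.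

Both substituents therefore stand on one carbon of the ring. Of the two breaking bonds, C7-O9 has that substituted carbon at one end, whereas C4-C8 joins the methylene carbon to the carbonyl carbon. C4 and O9 each stand one bond away from the carbon that carries the trifluoromethyl and pyridyl groups.

On the right of the arrow stand two molecules, where the left has one. The first, `O=[C:8]=[O:9]`, is carbon dioxide, with C8 between O9 and the unlabelled oxygen. The second, `FC(F)(F)[C:7](c1ccncc1)=[CH2:4]`, is an alkene with a methylene end: C4 is doubly bonded to C7, and C7 still holds the trifluoromethyl and pyridyl groups. C7 has three neighbours in this product, and the stereocentre of the reactant is gone. The two hydrogens on C4 stay where they are, and no atom is gained or lost. The path considered here runs from the saddle point down to the lactone at one end and to carbon dioxide and the alkene at the other.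

How far a bond has come means the share that it has made of its change in Wiberg bond order between the path's two ends; energies are electronic, at B3LYP-D3(BJ)/def2-SVP, in the gas phase, counted from the minimum at the reactant end of the path. This step's barrier is 40.1 kcal/mol and its reaction energy -15.3 kcal/mol. The saddle point in numbers: C4-C8 1.80 Å (bond order 0.54) and C7-O9 2.13 Å (bond order 0.20). On the mean the two breaking bonds have come 60% of their way at the saddle point; the 142 steps of its class computed alike show a median of 59%, eight of ten between 57% and 60%: this step lies at the upper edge of that span. Up to a reaction energy of -14.7 kcal/mol, their median, these steps make up the more downhill half, with saddle points at a median of 59%; the other half at 59%: in this class the two halves do not part clearly; this step is of the more downhill half. Three classes, computed alike and ordered by their median reaction energies, each with that median and, behind it, the median of how far the bonds have come at its saddle points: 45 steps of the kind an addition of a singlet carbene to an alkyne (a cyclopropene forms): -66.8 kcal/mol, 26%; this step's own class, 142 steps: -14.7 kcal/mol, 59%; 71 steps of the kind a 1,3-dipolar cycloaddition of nitrous oxide to an alkene: +0.9 kcal/mol, 42%. In 0 of every 100 steps of this step's class the bond that stands in C4-C8's place is further along at the saddle point than the one in C7-O9's, in 98 the other way round; in 2 the two are level or no call can be made; in this step C7-O9 is the further along. At the more reliable ωB97M-V/def2-TZVP the median reaction energy for the 1,3-dipolar cycloaddition of nitrous oxide to an alkene would be about -5 kcal/mol in place of +0.9 kcal/mol, so over half of the steps counted for it are downhill, not uphill.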